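How high is the barrier of this step, and what does that number mean?

Start with the drawing, `FC(F)(F)/[C:1](=[CH:5]\CCCC[CH:7]=[CH2:6])[CH:8]=[CH2:4]>>FC(F)(F)[C:1]1=[CH:8][CH2:4][CH2:6][C@H:7]2CCCC[C@@H:5]21`, and with what sits on the reacting atoms. The trifluoromethyl group sits on C1. C1 is double-bonded to C5 and single-bonded to C8, and C8 is double-bonded to the methylene end C4. C5 carries a chain of four methylene groups that ends at C7, and C7 is double-bonded to the methylene end C6.

As drawn, from left to right, this step is an intramolecular Diels-Alder reaction.

C5-C7 and C4-C6 form as new bonds. C1-C8 rises to a double bond. Each of C5-C1, C8-C4 and C7-C6 drops to a single bond. The product `FC(F)(F)C1=CCC[C@H]2CCCC[C@H]12` is drawn with two fused six-membered rings. The saddle point between the two ends has a trans ring fusion.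

The forecaster reasoned that the alkene C7-C6 carried no activating substituent. It thought the trifluoromethyl group would lower the diene's frontier orbitals and would give little assistance. The forecaster judged that being intramolecular should help mainly through proximity and entropy. It expected a barrier typical of an unactivated pair and eased slightly by the tether length. The forecaster reasoned that trading pi bonds for new single bonds should be strongly exothermic. Lost conjugation in the diene should offset that modestly.

Now to the number itself, and to what stands behind it. Throughout, energies are given in electronic energy at ωB97M-V/def2-TZVP//B3LYP-D3(BJ)/def2-SVP in the gas phase, unless something else is named, and a barrier is counted from the reactant at its lowest located minimum. For this saddle point, the calculation arrives at a 20.5 kcal/mol barrier in electronic energy above the reactant at its lowest located minimum at ωB97M-V/def2-TZVP//B3LYP-D3(BJ)/def2-SVP in the gas phase.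

The blind forecast of 26.0 kcal/mol for the barrier in electronic energy above the reactant at its lowest located minimum at ωB97M-V/def2-TZVP//B3LYP-D3(BJ)/def2-SVP in the gas phase lies 5.5 kcal/mol over the calculated value.

Keep the same structures and swap the method, and the one saddle point carries several numbers. The barrier in electronic energy above the reactant at its lowest located minimum in the gas phase, always with the saddle point and the minima on both sides as optimised at B3LYP-D3(BJ)/def2-SVP, comes to 14.8 kcal/mol at B3LYP-D3(BJ)/def2-SVP, 21.9 kcal/mol at B3LYP/6-31G(d), 15.2 kcal/mol at B3LYP-D3(BJ)/6-31G(d), 21.1 kcal/mol at ωB97X-D/def2-TZVP and 20.5 kcal/mol at ωB97M-V/def2-TZVP. Taken one by one, going from B3LYP-D3(BJ)/def2-SVP to B3LYP/6-31G(d)//B3LYP-D3(BJ)/def2-SVP, in electronic energy in the gas phase, raises the barrier, counted from the reactant at its lowest located minimum, by 7.1 kcal/mol. Next, going from B3LYP-D3(BJ)/def2-SVP to B3LYP-D3(BJ)/6-31G(d)//B3LYP-D3(BJ)/def2-SVP, in electronic energy in the gas phase, moves the barrier, counted from the reactant at its lowest located minimum, by 0.4 kcal/mol, which counts as about the same. Then going from B3LYP-D3(BJ)/def2-SVP to ωB97X-D/def2-TZVP//B3LYP-D3(BJ)/def2-SVP, in electronic energy in the gas phase, raises the barrier, counted from the reactant at its lowest located minimum, by 6.3 kcal/mol.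

Two solvents and two continuum models remain. For the one solvent, going from the gas phase to a conductor-like polarizable continuum model of acetonitrile at B3LYP-D3(BJ)/def2-SVP, in electronic energy, moves the barrier, counted from the reactant at its lowest located minimum, by 0.7 kcal/mol, which counts as about the same, and going from the gas phase to the SMD (solvation model based on density) continuum model of acetonitrile at B3LYP-D3(BJ)/def2-SVP, in electronic energy, moves the barrier, counted from the reactant at its lowest located minimum, by 0.4 kcal/mol, which counts as about the same. For the other, going from the gas phase to a conductor-like polarizable continuum model of toluene at B3LYP-D3(BJ)/def2-SVP, in electronic energy, moves the barrier, counted from the reactant at its lowest located minimum, by 0.4 kcal/mol, which counts as about the same, and going from the gas phase to the SMD (solvation model based on density) continuum model of toluene at B3LYP-D3(BJ)/def2-SVP, in electronic energy, moves the barrier, counted from the reactant at its lowest located minimum, by 0.1 kcal/mol, which counts as about the same.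

That leaves where the step leads. The step shows a reaction energy in electronic energy between the minima at the two ends of the path at ωB97M-V/def2-TZVP//B3LYP-D3(BJ)/def2-SVP in the gas phase that comes to -46.0 kcal/mol. Its geometry level reports a reaction energy in electronic energy between the minima at the two ends of the path at B3LYP-D3(BJ)/def2-SVP in the gas phase that comes to -43.8 kcal/mol. The calculation also has a reaction energy in electronic energy between the separate, relaxed molecules of the two sides at ωB97M-V/def2-TZVP//B3LYP-D3(BJ)/def2-SVP in the gas phase that comes to -49.5 kcal/mol.

The blind forecast of -37.0 kcal/mol for the reaction energy in electronic energy between the separate, relaxed molecules of the two sides at ωB97M-V/def2-TZVP//B3LYP-D3(BJ)/def2-SVP in the gas phase lies 12.5 kcal/mol over the calculated value.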